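Hydroxyl, amino and methyl groups sit on or next to the reacting atoms of `C/[CH:8]=[CH:3]\[C:2](O)=[C:4](\C)N>>C[CH:8]1[CH:3]=[C:2](O)[C:4]1(C)N`. The class of this step gathers steps that start from one molecule, drawn from a public data set and recomputed alike, in each of which, as here, a carbon-carbon bond forms, a carbon-carbon single bond becomes a double bond and two carbon-carbon double bonds become single bonds. In the steps of one class the same bonds change and the same ones share an atom; the members have at most 10 non-hydrogen atoms.

What is the starting molecule? It is an open chain of four carbons in the order C8, C3, C2, C4, with a double bond at each end, C3-C8 and C2-C4, and the single bond C2-C3 between them.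

Which groups stand where? C8 carries a methyl group and a hydrogen, and C3 carries a hydrogen alone. The hydroxyl group stands on C2, and C4 carries both a methyl group and the amino group.

Which bonds change? The two chain ends, C4 and C8, meet, and the new bond C4-C8 forms. C3-C8 drops to a single bond, C2-C4 drops to a single bond, and C2-C3 rises to a double bond. At the saddle point the reacting atoms form a ring of four atoms.

What is new in `C[CH:8]1[CH:3]=[C:2](O)[C:4]1(C)N`? A four-membered carbon ring, in which C4 is a saturated carbon holding its methyl and amino groups, C8 is a saturated carbon holding its methyl group and a hydrogen, and the hydroxyl group stands on a carbon of the ring's double bond.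

On geometries from B3LYP-D3(BJ)/def2-SVP throughout: electronic energies in the gas phase, with barriers from the minimum at the reactant end of the path.

52.1 kcal/mol at M06-2X/def2-TZVP, 50.5 kcal/mol at ωB97M-V/def2-TZVP: this step's barrier moves by -1.6 kcal/mol between the two. In its class, 388 steps computed alike, the same change comes to -1.5 kcal/mol in the median and to between -1.9 kcal/mol and -1.1 kcal/mol in eight of ten: this step lies inside that span. Take the barrier at M06-2X/def2-TZVP of a next step computed alike and add the median of its class; the barrier at ωB97M-V/def2-TZVP should lie within 0.4 kcal/mol of that: in the class itself that held for eight of ten or more of the steps. Left as it stands, this step's 52.1 kcal/mol at M06-2X/def2-TZVP lies 1.6 kcal/mol from its barrier at ωB97M-V/def2-TZVP; the class's median added gives a sum of 50.6 kcal/mol, 0.1 kcal/mol away: within the allowance. The 388 steps counted include this step.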